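Six atoms form the ring in which the bonds of this step change at the transition state, and the reaction as drawn holds all of them: `N#Cc1ccc(/[CH:5]=[CH:6]\[O:1][CH2:7][CH:3]=[CH2:8])cc1>>N#Cc1ccc([C@H:5]([CH2:8][CH:3]=[CH2:7])[CH:6]=[O:1])cc1`. The reactant is an allyl vinyl ether, and the step is its Claisen rearrangement. Its six reacting atoms can be read off as an open chain. C5 bears a phenyl ring with a cyano group para to it, and C5 is double-bonded to C6. C6 is bonded to O1, O1 to the methylene carbon C7, and C7 to C3, which is double-bonded to the terminal methylene carbon C8. The two ends of this chain, C5 and C8, are unbonded in the reactant, and C5-C8 is the new bond. O1-C7, the single bond in the interior of the chain, breaks. The double bonds then stand one position along: C5-C6 drops to a single bond and C6-O1 rises to a double bond; on the other side of the chain, C3-C8 drops to a single bond and C7-C3 rises to a double bond. The product is an aldehyde, with C6 and O1 as its carbonyl group. The allyl unit is still made of the same three carbons, but it is now attached to the rest of the molecule through C8 and has C7 as its terminal methylene carbon. C5 carries a hydrogen, the phenyl ring, C6 and C8, and it is drawn as a single stereocentre. The cyano group and the phenyl ring carry no changed bond. At the transition state, the six reacting atoms form a chair. No structure was relaxed in a solvent: each number there rests on single points at the gas-phase geometries and is set against the gas phase; energies are electronic, at B3LYP-D3(BJ)/def2-SVP, the barrier counted from the minimum at the reactant end of the path; 0.5 kcal/mol or less counts as about the same. For the passage through this chair, the calculation finds a barrier of 25.7 kcal/mol in the gas phase. With the conductor-like model, acetonitrile lowers the barrier by 0.5 kcal/mol; toluene lowers it by 0.2 kcal/mol: both count as about the same as in the gas phase. With SMD, acetonitrile lowers the barrier by 0.2 kcal/mol; toluene raises it by 0.1 kcal/mol: both count as about the same as in the gas phase. For each solvent the two continuum models, the conductor-like one and SMD, give barriers within 0.5 kcal/mol of each other. Charges are IAO charges. The labelled atoms are C5, C6, O1, C7, C3 and C8 of the structures as drawn: at them C5-C8 forms, O1-C7 breaks, C6-O1 rises to a double bond, C7-C3 rises to a double bond, C5-C6 drops to a single bond and C3-C8 drops to a single bond. Signs aside, the labelled atoms bear 0.19 e more charge at the transition state than at the reactant end of the path. Of every 100 steps computed alike whose labelled atoms bear over 0.10 e more charge, signs aside, at the transition state, acetonitrile in the conductor-like model lowers the barrier in 73, leaves it about the same in 20 and raises it in 7: this step is one of the 20 with about the same barrier; in SMD acetonitrile leaves this step's barrier about the same.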